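`Clc1ccc([CH:4]=[N+:3]=[N-:2])cc1.FC(F)[C:7]#[CH:8]>>FC(F)[C:7]1=[CH:8][C@@H:4](c2ccc(Cl)cc2)[N:3]=[N:2]1`

`Clc1ccc([CH:4]=[N+:3]=[N-:2])cc1.N#CC[C:7]#[CH:8]>>N#CC[C:7]1=[CH:8][C@H:4](c2ccc(Cl)cc2)[N:3]=[N:2]1`

The two reactions drawn here belong to one class: read from left to right, each is a 1,3-dipolar cycloaddition of a diazo compound to an alkyne.

The diazo compound is the same in the difluoromethyl member and the cyanomethyl member: a diazomethane whose carbon, C4, carries one hydrogen and a para-chlorophenyl ring. C4 is double-bonded to N3, and N3 to the end nitrogen N2; N3 has the formal plus charge and N2 the formal minus charge. The other partner in each case is a terminal alkyne, with a hydrogen on C8 and a substituent on C7.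

The bond changes are the same in both reactions. Two bonds form, C4-C8 and N2-C7, and none breaks as drawn. C4-N3 drops to a single bond, and the C8-C7 triple bond ends up as a double bond. The product carries no formal charges.

The one thing changed is the group on C7. In the difluoromethyl member it is a carbon bearing two fluorines and a hydrogen; in the cyanomethyl member it is a methylene carrying a cyano group. Either way the group is bonded directly to C7, an atom that gains a new bond in the reaction.

Each product is a ring of five atoms, C4, N3, N2, C7 and C8, with a nitrogen-nitrogen double bond. C4 is now a ring carbon that carries its hydrogen and the para-chlorophenyl ring, C8 keeps its hydrogen, and C7 keeps the changed group.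

All barriers here are electronic energies in the gas phase; the zero of both barriers is the separated molecules; the energies at both levels rest on the geometries optimised at B3LYP-D3(BJ)/def2-SVP; gaps of 1.0 kcal/mol or less are left uncalled.

For the difluoromethyl member the barrier at B3LYP-D3(BJ)/def2-SVP is 9.7 kcal/mol, for the cyanomethyl member it is 11.1 kcal/mol; the difluoromethyl member's is the lower by 1.4 kcal/mol.

At ωB97M-V/def2-TZVP, the difluoromethyl member has a barrier of 12.7 kcal/mol and the cyanomethyl member one of 14.5 kcal/mol; the gap is 1.8 kcal/mol, and the lower barrier is the difluoromethyl member's.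

The difluoromethyl member's barrier moves by +3.0 kcal/mol from B3LYP-D3(BJ)/def2-SVP to ωB97M-V/def2-TZVP, the cyanomethyl member's by +3.4 kcal/mol; the cyanomethyl member's barrier less the difluoromethyl member's makes a gap of +1.4 kcal/mol before the change and of +1.8 kcal/mol after, a move of 0.4 kcal/mol.

For the 327 pairs counted in this class, which 313 reactions make up, the median size of a barrier's move is 3.5 kcal/mol, that of a gap's move 0.4 kcal/mol; 1.1 kcal/mol or less is the move of eight gaps in ten; the order that is called at B3LYP-D3(BJ)/def2-SVP, in 226 pairs, stands at ωB97M-V/def2-TZVP in 209, is turned round in 4 and is too close to call in 13; this pair is among those counted.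

Where a further pair of the class comes in, the gap at ωB97M-V/def2-TZVP is estimated as the gap at B3LYP-D3(BJ)/def2-SVP, plus or minus 1.1 kcal/mol in eight cases of ten; against a gap's 0.4 kcal/mol, a barrier's own median move is 3.5 kcal/mol: twice as much or more; how true either level is lies outside these numbers.

This pair's own move of the gap, 0.4 kcal/mol, lies within the 1.1 kcal/mol that covers eight cases of ten; the difluoromethyl member has the lower barrier at B3LYP-D3(BJ)/def2-SVP and at ωB97M-V/def2-TZVP alike: the order holds.

How often such an estimate holds was counted on some computed cases of the class; for further cases it may hold less often.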